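The forecaster had the drawn structures and the list of bonds that change, along with the level and the medium. What it could not see was any energy, any length or any bond order at the saddle point. The step as drawn is `C[O:8][CH2:6][CH:9](N)[C:4](C)(C)C>>C[O:8][CH:9](N)[CH2:6][C:4](C)(C)C`.

On the left, C9 carries the amino group, a hydrogen, C6 and the tert-butyl group through C4. C6 carries the methoxy group through O8. On the right, C9 carries the amino group and O8, and C6 carries C4. C4-C6 and C9-O8 form; C4-C9 and C6-O8 break. C6 and C9 remain joined, and the reacting atoms form a ring of four atoms at the transition state.

How hard should this exchange be? The forecaster reasoned that heterolysis of the carbon-oxygen bond at C6 would leave an unstabilized primary cation. It reasoned that heterolysis of C4-C9 would require a tert-butyl anion. The forecaster concluded that the two groups would have to trade places in one exchange. Such an exchange should carry a high barrier. The forecaster expected the amino group and the ether oxygen to take part and bring that barrier below the purely hydrocarbon case.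

What should the saddle point look like? The forecaster thought that a saturated carbon would migrate reluctantly. It expected C4-C9 to be long and partly broken at the saddle point. It reasoned that oxygen would bridge more comfortably through its lone pairs. So the forecaster expected C6-O8 to be less stretched. The forecaster judged that heavy migrating groups and two stretched bonds would put the saddle near the middle of the path. It expected a central transition state.

Now the calculation. How long is C4-C9, the bond that breaks at C9, once the saddle point is reached? The computed path opens with C4-C9 measuring 1.57 Å at the reactant end of the path and arrives at C4-C9 measuring 2.41 Å at the transition state. The forecast of 2.15 Å for C4-C9 came out 0.26 Å too short.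

The other bond that breaks is C6-O8. Here the optimised structures give C6-O8 measuring 1.41 Å at the reactant end of the path and C6-O8 measuring 1.99 Å at the transition state. The forecast of 1.95 Å for C6-O8 came out 0.04 Å too short, which counts as a hit.

What of the two bonds that form? The saddle point has C4-C6 measuring 2.15 Å and C9-O8 measuring 2.42 Å. Their destination is C4-C6 measuring 1.55 Å at the product end of the path and C9-O8 measuring 1.44 Å.

A second measure is bond order, and the bond orders are of Wiberg's kind, in the IAO basis and the charges are IAO charges, at B3LYP-D3(BJ)/def2-SVP. Among the breaking bonds, the bond order of C4-C9 at the transition state, 0.21, is smaller than that of C6-O8, 0.31. Among the forming bonds, the bond order of C4-C6 at the transition state, 0.38, is larger than that of C9-O8, 0.10.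

How far has each bond come? C4-C9 has covered 78% of the way to its product bond order at the transition state, and C6-O8 has covered 70% of the way to its product bond order. For the forming pair, C4-C6 has covered 39% of the way to its product bond order, and C9-O8 has covered 8% of the way to its product bond order. On average the four forming and breaking bonds stand at 49% of their change in bond order, and the four changes show a synchronicity of 0.65 at the transition state. The blind forecast that the transition state would be central holds: the saddle point is central.

Which bond trails on the path? Along the path C9-O8 lags behind C4-C9, and along the path C9-O8 lags behind C4-C6.

The charges come next. For the oxygen, the path holds O8 with a charge of -0.39 e at the reactant end of the path and O8 with a charge of -0.62 e at the transition state. For the carbon that gives it up, the pair is C6 with a charge of -0.02 e at the reactant end of the path and C6 with a charge of -0.13 e at the transition state.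

What remains is the price of the step. What follows is electronic energy at ωB97M-V/def2-TZVP on geometries from B3LYP-D3(BJ)/def2-SVP in the gas phase wherever nothing else is named, with each barrier counted from the minimum at the reactant end of the path. The rearrangement comes with a reaction energy of -7.3 kcal/mol in electronic energy between the minima at the two ends of the path at ωB97M-V/def2-TZVP//B3LYP-D3(BJ)/def2-SVP in the gas phase. The climb to the saddle point amounts to a 91.7 kcal/mol barrier in electronic energy above the minimum at the reactant end of the path at ωB97M-V/def2-TZVP//B3LYP-D3(BJ)/def2-SVP in the gas phase. The blind forecast of 46.0 kcal/mol for the barrier in electronic energy above the minimum at the reactant end of the path at ωB97M-V/def2-TZVP//B3LYP-D3(BJ)/def2-SVP in the gas phase came out 45.7 kcal/mol too low.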